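Start with what you can read off the drawing: `CC(=O)/[CH:2]=[CH:8]/[CH:1]=[CH2:4].Fc1cc(F)cc([CH:9]=[O:5])c1>>CC(=O)[C@@H:2]1[CH:8]=[CH:1][CH2:4][C@@H:9](c2cc(F)cc(F)c2)[O:5]1`. In the left-hand molecule, C2 carries an acetyl group and C4 is a methylene end. In the other molecule, C9 is the aldehyde carbon, bonded to O5 and to a ring with two fluorines. What must change? C4-C9 forms and C2-O5 forms. C1-C8 rises to a double bond. C4-C1 drops to a single bond, C8-C2 drops to a single bond, and C9-O5 drops to a single bond. The product has a six-membered ring with one oxygen in it.

The step drawn here, read from left to right, is a hetero-Diels-Alder reaction of a diene with a heterodienophile.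

The transition state in this calculation is exo, with the acetyl carbonyl group s-cis to the C8-C2 double bond. How high is its barrier? Which kind of energy stands behind that number, and from where is it counted?

What follows is electronic energy at ωB97M-V/def2-TZVP on geometries from B3LYP-D3(BJ)/def2-SVP in the gas phase, with each barrier counted from the separated molecules, wherever nothing else is named. The calculation gives this step a 26.1 kcal/mol barrier in electronic energy above the separated molecules at ωB97M-V/def2-TZVP//B3LYP-D3(BJ)/def2-SVP in the gas phase.

What happens once the vibrations enter? Next comes a 27.7 kcal/mol barrier in electronic energy with zero-point energy above the separated molecules at ωB97M-V/def2-TZVP//B3LYP-D3(BJ)/def2-SVP in the gas phase. And the heat term? The step shows a 26.9 kcal/mol barrier in enthalpy above the separated molecules at ωB97M-V/def2-TZVP//B3LYP-D3(BJ)/def2-SVP in the gas phase. Now turn to free energy, where you find a 41.1 kcal/mol barrier in free energy (harmonic, 1 atm) above the separated molecules at ωB97M-V/def2-TZVP//B3LYP-D3(BJ)/def2-SVP in the gas phase.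

The treatment of low modes after Grimme gives each vibration an entropy between that of a harmonic oscillator and that of a free rotor, closer to the rotor the softer the vibration, while zero-point energy and enthalpy stay harmonic. With that treatment the step shows a 42.4 kcal/mol barrier in free energy (low modes after Grimme, 1 atm) above the separated molecules at ωB97M-V/def2-TZVP//B3LYP-D3(BJ)/def2-SVP in the gas phase. And the standard state? For that choice the calculation reports a 39.2 kcal/mol barrier in free energy (harmonic, 1 M) above the separated molecules at ωB97M-V/def2-TZVP//B3LYP-D3(BJ)/def2-SVP in the gas phase, alongside a 40.6 kcal/mol barrier in free energy (low modes after Grimme, 1 M) above the separated molecules at ωB97M-V/def2-TZVP//B3LYP-D3(BJ)/def2-SVP in the gas phase.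

From where do you count? Everything so far starts at the separated molecules. The two partners also form a complex, and from that minimum the step has a 31.9 kcal/mol barrier in electronic energy above the complex of the two partners at ωB97M-V/def2-TZVP//B3LYP-D3(BJ)/def2-SVP in the gas phase. In free energy the same starting point gives a 34.5 kcal/mol barrier in free energy (low modes after Grimme, 1 atm) above the complex of the two partners at ωB97M-V/def2-TZVP//B3LYP-D3(BJ)/def2-SVP in the gas phase.

How far apart do the two zeros lie? Counted from the complex of the two partners the barrier in electronic energy at B3LYP-D3(BJ)/def2-SVP in the gas phase is 7.8 kcal/mol higher than counted from the separated molecules. One caution: in a basis of this size each partner borrows the other's basis functions once the two are close, which lowers the complex and the transition state by a few kcal/mol against the separated molecules (basis-set superposition).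

Where does the step lead? The path has a reaction energy that comes to -12.3 kcal/mol in electronic energy between the minima at the two ends of the path at B3LYP-D3(BJ)/def2-SVP in the gas phase. The same path shows a reaction energy that comes to -17.5 kcal/mol in electronic energy between the minima at the two ends of the path at ωB97M-V/def2-TZVP//B3LYP-D3(BJ)/def2-SVP in the gas phase.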